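Which groups sit on or next to the reacting atoms in `CC(=O)[N-:3][N+:5](C)=[CH2:1].CN(C)[CH:4]=[CH2:7]>>CC(=O)[N:3]1[N:5](C)[CH2:1][C@H:4](N(C)C)[CH2:7]1`?

As drawn, from left to right, this step is a 1,3-dipolar cycloaddition of an azomethine imine to an alkene.

In the azomethine imine `CC(=O)[N-:3][N+:5](C)=[CH2:1]`, N3 carries the negative formal charge and an acetyl group. N5 carries the positive formal charge and a methyl group, and C1 is a methylene end, doubly bonded to N5. In the alkene `CN(C)[CH:4]=[CH2:7]`, C4 bears a dimethylamino group and one hydrogen, and C7 is a methylene end.

Which bonds change between these atoms? Two bonds form: C1-C4 joins the methylene end of the azomethine imine to the alkene carbon with the dimethylamino group, and N3-C7 joins the acetyl-bearing nitrogen to the methylene end of the alkene. C1-N5 drops to a single bond, and C4-C7 drops to a single bond.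

What is new in the product `CC(=O)[N:3]1[CH2:7][C@@H:4](N(C)C)[CH2:1][N:5]1C`? It holds a new five-membered ring of N3, N5, C1, C4 and C7, and it carries no formal charge. C4 is now a stereocentre, drawn with one configuration.

Both barriers count from the separated molecules, at B3LYP-D3(BJ)/def2-SVP in the gas phase, with geometries and harmonic frequencies of that level; in this class two molecules meet at the saddle point.

At absolute zero the vibrations still hold energy, the zero-point energy; its change up to the saddle point corrects the electronic barrier.

The electronic barrier of this step, 13.9 kcal/mol, becomes 15.1 kcal/mol with zero-point energy: the correction amounts to +1.2 kcal/mol.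

101 of this class's steps give a median correction of +1.5 kcal/mol; their middle four fifths span +1.2 kcal/mol to +1.7 kcal/mol; the step told here lies at the lower end of that range.

The rule to carry over: electronic barrier plus 1.5 kcal/mol gives the barrier with zero-point energy, within 0.3 kcal/mol for at least four in five counted steps.

Tried on this step: 13.9 kcal/mol and 1.5 kcal/mol add up to 15.4 kcal/mol; the calculation gives 15.1 kcal/mol: 0.3 kcal/mol off, inside the margin.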